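In `CO[C:3](=[CH2:8])/[CH:6]=[CH:7]/CCC/[CH:4]=[CH:2]/C(F)(F)F>>CO[C:3]1=[CH:6][C@@H:7]2CCC[C@@H:4]2[C@@H:2](C(F)(F)F)[CH2:8]1` the bonds to be made are C8-C2 and C7-C4. No bond breaks as drawn. C8-C3, C6-C7 and C2-C4 each drop to a single bond, and C3-C6 rises to a double bond. The step drawn here, read from left to right, is an intramolecular Diels-Alder reaction.

The chain of four carbons C8, C3, C6 and C7 carries the methoxy group on C3. The pair C4 and C2 carries the trifluoromethyl group on C2, and three methylene groups link C7 to C4. Closing C8-C2 and C7-C4 therefore makes a six-membered ring of C3, C6, C7, C4, C2 and C8. The three methylene groups, with C7 and C4, make a five-membered ring, and the two rings share C7-C4. The methoxy group stays on C3, which now belongs to the double bond C3-C6.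

The saddle point and the minima on both sides were optimised at B3LYP-D3(BJ)/def2-SVP, in gas phase, and the ring fusion at the saddle point is cis. Every other level discussed here is a single point on those geometries, so the comparison concerns this saddle point and these minima alone. How high does the saddle point stand above the reactant at each level? What reaction energy does each level assign to the step? By how much does each single-point barrier differ from the barrier at the level of the optimisation?

Barriers are counted from the reactant at its lowest located minimum; unless something else is named they are given in electronic energy, in the gas phase, at B3LYP-D3(BJ)/def2-SVP. Starting from the level of the optimisation, the calculation gives a barrier of 23.1 kcal/mol in electronic energy above the reactant at its lowest located minimum at B3LYP-D3(BJ)/def2-SVP in the gas phase. On the same structures, the next single point comes to a barrier of 25.2 kcal/mol in electronic energy above the reactant at its lowest located minimum at M06-2X/6-31G(d)//B3LYP-D3(BJ)/def2-SVP in the gas phase. The remaining single point yields a barrier of 31.0 kcal/mol in electronic energy above the reactant at its lowest located minimum at ωB97X-D/def2-TZVP//B3LYP-D3(BJ)/def2-SVP in the gas phase.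

Now the reaction energies, taken in the same order of levels. The optimised minima carry a reaction energy of -36.8 kcal/mol in electronic energy between the separate, relaxed molecules of the two sides at B3LYP-D3(BJ)/def2-SVP in the gas phase. A single point on those minima gives a reaction energy of -43.0 kcal/mol in electronic energy between the separate, relaxed molecules of the two sides at M06-2X/6-31G(d)//B3LYP-D3(BJ)/def2-SVP in the gas phase. The other single point gives a reaction energy of -37.8 kcal/mol in electronic energy between the separate, relaxed molecules of the two sides at ωB97X-D/def2-TZVP//B3LYP-D3(BJ)/def2-SVP in the gas phase.

That leaves the gap between each single-point barrier and the barrier of the optimisation level. Set against B3LYP-D3(BJ)/def2-SVP, M06-2X/6-31G(d)//B3LYP-D3(BJ)/def2-SVP raises the barrier, counted from the reactant at its lowest located minimum, by 2.1 kcal/mol, both in electronic energy in the gas phase. For the second single point, set against B3LYP-D3(BJ)/def2-SVP, ωB97X-D/def2-TZVP//B3LYP-D3(BJ)/def2-SVP raises the barrier, counted from the reactant at its lowest located minimum, by 8.0 kcal/mol, both in electronic energy in the gas phase.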